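Where between the two starting molecules and the product does the saddle point of this step lie? I begin with the drawing: `N#CC[C:5]#[N+:9][S-:3].C1CC[C:4](=[O:1])C1>>N#CC[C:5]1=[N:9][S:3][C:4]2(CCCC2)[O:1]1`. The step drawn here, read from left to right, is a 1,3-dipolar cycloaddition of a nitrile sulfide to a carbonyl group. Partner A is `N#CC[C:5]#[N+:9][S-:3]`, which bears S3, C5 and N9, and partner B is `[O:1]=[C:4]1CCCC1`, which bears O1 and C4.

I read partner A atom by atom. C5 is triply bonded to N9, and N9 bears S3. N9 carries a formal plus charge, and S3 carries a formal minus charge. C5 also holds a methylene group, which holds the cyano group. That cyano group sits outside the reacting atoms. Partner B is a five-membered carbon ring with a carbonyl group, and C4 is the carbonyl carbon, double-bonded to O1.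

Two bonds form: C5-O1 and S3-C4. O1-C4 drops to a single bond. C5-N9 is drawn triple on the left and double on the right. The product holds a new five-membered ring, and the old carbon ring stays intact.

Two questions are open. How long are the new bonds at the saddle point, and how far has each come? The optimised structure has 1.87 Å for C5-O1 and 2.76 Å for S3-C4 at the transition state. In the product they stand at C5-O1 at 1.35 Å at the product end of the path and S3-C4 at 1.89 Å. I need a measure of progress now. Bond orders are Wiberg bond orders in the IAO basis and charges are IAO charges, at B3LYP-D3(BJ)/def2-SVP. C5-O1 has covered 34% of the way to its product bond order at the transition state. Next, S3-C4 has covered 30% of the way to its product bond order. At the transition state, C5-O1 and S3-C4 are about equally far along. Where, then, does the saddle point lie? The saddle point is early, and the path runs in one stage.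

Which orbital pair do I look at? The gap from the HOMO of partner B to the LUMO of partner A at B3LYP-D3(BJ)/def2-SVP, 5.5 eV, is smaller than the gap from the HOMO of partner A to the LUMO of partner B at B3LYP-D3(BJ)/def2-SVP, 5.8 eV.

Now I turn to energies. Barriers are counted from the separated molecules; unless something else is named they are given in free energy (low modes after Grimme, 1 M), in the gas phase, at M06-2X/def2-TZVP//B3LYP-D3(BJ)/def2-SVP. What does it cost to bend each partner into shape? The electronic distortion energy of partner B at B3LYP-D3(BJ)/def2-SVP in the gas phase, 6.0 kcal/mol, is smaller than that of partner A, 19.5 kcal/mol. Against that cost I set an electronic interaction energy of -24.0 kcal/mol between the two distorted partners at the transition state at B3LYP-D3(BJ)/def2-SVP in the gas phase. How high is the climb? The calculation gives a barrier in free energy (low modes after Grimme, 1 M) above the separated molecules at M06-2X/def2-TZVP//B3LYP-D3(BJ)/def2-SVP in the gas phase that comes to 19.4 kcal/mol. Where does the step end? I finish with a -23.6 kcal/mol reaction energy in free energy (low modes after Grimme, 1 M) between the separate, relaxed molecules of the two sides at M06-2X/def2-TZVP//B3LYP-D3(BJ)/def2-SVP in the gas phase.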